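For `C[N+:3](C)([CH2-:1])[CH2:7][CH2:8]CC#N>>C[N:3](C)[CH3:1].N#CC[CH:8]=[CH2:7]`, with H8-C1 to be made and H8-C8 and C7-N3 to be broken, what does each molecule hold at the reacting atoms? As drawn, from left to right, this step is an alpha',beta elimination of a free ammonium ylide over five centres, the ylide carbon taking the beta hydrogen, giving an alkene and a tertiary amine. The one molecule on the left, `[CH2-:1][N+:3](C)(C)[CH2:7][CH2:8]CC#N`, carries two formal charges: plus on N3, a quaternary nitrogen, and minus on C1, a methylene carbon bound to N3. N3 also bears two methyl groups and the chain that starts at C7. C7 is a methylene carbon. C8, the next chain atom, holds H8 and a cyanomethyl group. On the right stand two neutral molecules, and neither carries a formal charge. The amine `C[N:3](C)[CH3:1]` is trimethylamine, with N3 as its nitrogen; one of its three methyl groups is C1, which now holds the former H8. In the alkene `[CH2:7]=[CH:8]CC#N`, C7 is the methylene end and C8 is the inner alkene carbon, which bears the cyanomethyl group. C8-C7 rises to a double bond.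

Everything here is at B3LYP-D3(BJ)/def2-SVP in the gas phase, the geometries and harmonic frequencies too; a reaction energy here is the product side's energy less the reactant side's, taken between the separate, relaxed molecules of the two sides; throughout this class one molecule becomes two. The electronic reaction energy of this step, -38.3 kcal/mol, becomes -41.3 kcal/mol with zero-point energy: the correction amounts to -3.0 kcal/mol. Every vibration keeps some energy even at absolute zero, its zero-point energy; where one molecule splits, some of its vibrations turn into translation and rotation of the two parts, which takes from the product side's zero-point energy. Over 8,144 computed steps of every class in which one molecule becomes two (up to 24 non-hydrogen atoms), around a median of -3.8 kcal/mol, four in five of the corrections lie from -5.0 kcal/mol to -2.4 kcal/mol; a step of an unknown class can go by this: take 3.8 kcal/mol off its electronic reaction energy, give or take 1.4 kcal/mol. The 34 steps counted for this class have their median correction at -3.4 kcal/mol, and four in five of the corrections lie between -3.7 kcal/mol and -3.0 kcal/mol; this step's own correction lies at the upper end of that range. To estimate the reaction energy with zero-point energy of a further step of this class, take 3.4 kcal/mol off its electronic reaction energy and allow 0.4 kcal/mol, that range's farthest reach from its median; the two margins come from how far the corrections scatter; the error of the level itself is in neither. Here the rule by the count of molecules yields -42.1 kcal/mol and the calculation -41.3 kcal/mol: a gap of 0.8 kcal/mol, inside that rule's margin of 1.4 kcal/mol. By the class's rule the estimate is -38.3 kcal/mol less 3.4 kcal/mol, or -41.7 kcal/mol: a gap of 0.4 kcal/mol to the computed -41.3 kcal/mol, inside that rule's margin of 0.4 kcal/mol; of the two the class's rule lands nearer.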